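In `COC(=O)C[C@@:4]1([Cl:9])[N:3]=[N:6]1` the carbon C4 carries a chlorine atom, Cl9, and a methylene group that links it to a methyl ester, and it is the one carbon of a three-membered ring completed by N3 and N6. The step as drawn is `COC(=O)C[C@@:4]1([Cl:9])[N:3]=[N:6]1>>COC(=O)C[C:4][Cl:9].[N:3]#[N:6]`. As drawn, from left to right, this step is a loss of dinitrogen from a diazirine to a carbene. Two bonds break, C4-N3 and C4-N6, which opens the ring at both of its carbon-nitrogen links and separates the two ring nitrogens from the carbon skeleton. No new bond forms between atoms that were apart in the reactant. The product side holds two molecules. One is `[N:3]#[N:6]`, dinitrogen, made up of N3 and N6 alone. N3-N6, a double bond in the ring, rises to a triple bond. The other is `COC(=O)C[C:4][Cl:9]`, the carbene, in which both nitrogen atoms are gone from C4 and the carbon is drawn with two bonds and no hydrogen. Every species on both sides is drawn without a formal charge. The two reaction energies told here are taken between the separate, relaxed molecules of the two sides, as the product side's energy less the reactant side's; the geometries, the harmonic frequencies and the energies all come from one level, B3LYP-D3(BJ)/def2-SVP in the gas phase; in this class one molecule becomes two. The electronic reaction energy of this step, 15.0 kcal/mol, becomes 10.7 kcal/mol with zero-point energy: the correction amounts to -4.3 kcal/mol. The correction is a change in zero-point energy, the energy that every vibration keeps even at absolute zero: one molecule ends as two, so some vibrations have turned into free motion, and the product side holds less zero-point energy. Over 8,144 computed steps of every class in which one molecule becomes two (up to 24 non-hydrogen atoms), the corrections centre on a median of -3.8 kcal/mol, with four in five between -5.0 kcal/mol and -2.4 kcal/mol; a step of an unknown class can go by this: take 3.8 kcal/mol off its electronic reaction energy, give or take 1.4 kcal/mol. For the 107 steps counted in this class alone the correction has a median of -4.1 kcal/mol and spans -4.4 kcal/mol to -3.2 kcal/mol in four cases of five; the step told here stands inside that range. To estimate the reaction energy with zero-point energy of a further step of this class, take 4.1 kcal/mol off its electronic reaction energy and allow 0.9 kcal/mol (how far that range reaches from its median); what the margin covers is the correction's spread, not the error of a reaction energy. The coarser rule, worked on this step, gives 11.2 kcal/mol where the calculation has 10.7 kcal/mol: 0.5 kcal/mol apart, inside the coarser rule's margin of 1.4 kcal/mol. With the class known, 15.0 kcal/mol less 4.1 kcal/mol comes to 10.9 kcal/mol, which leaves 0.2 kcal/mol to the computed 10.7 kcal/mol, inside the class's margin of 0.9 kcal/mol; on this step the class's rule is the closer of the two. On the same geometries the more reliable ωB97M-V/def2-TZVP gives this step an electronic reaction energy of +8.6 kcal/mol.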